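Two bonds have to be made in `CC[C:8]([CH:7]=[CH2:1])=[CH2:3].CO/[CH:2]=[CH:6]/C#N>>CC[C:8]1=[CH:7][CH2:1][C@H:6](C#N)[C@@H:2](OC)[CH2:3]1`: C1-C6 and C3-C2. No bond is drawn as broken outright; C1-C7, C8-C3 and C6-C2 each drop to a single bond, and C7-C8 rises to a double bond. In the reactants, C8 bears the ethyl group, C2 the methoxy group and C6 the cyano group. The new ring of `CC[C:8]1=[CH:7][CH2:1][C@H:6](C#N)[C@@H:2](OC)[CH2:3]1` runs through C8, C7, C1, C6, C2 and C3, six atoms in all, and keeps its double bond at C7-C8. As drawn, from left to right, this step is a Diels-Alder reaction.

The saddle point and the minima on both sides were optimised at B3LYP-D3(BJ)/def2-SVP, and every other level enters as a single point on those structures. At the saddle point the reacting atoms form a ring of six atoms, and the transition state is exo, with the cyano group as the reference group. How high is the barrier at the level of the optimisation? What do the two other levels give for this saddle point? And what does the reaction energy come to at each level?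

Unless something else is named, barriers are counted from the separated molecules and given in electronic energy, in the gas phase, at B3LYP-D3(BJ)/def2-SVP. For the step, the calculation gives a 19.3 kcal/mol barrier above the separated molecules, in electronic energy at B3LYP-D3(BJ)/def2-SVP in the gas phase. A single point on the optimised structures yields a 19.8 kcal/mol barrier above the separated molecules, in electronic energy at PBE0-D3(BJ)/def2-TZVP//B3LYP-D3(BJ)/def2-SVP in the gas phase. The remaining single point brings a 25.4 kcal/mol barrier above the separated molecules, in electronic energy at ωB97M-V/def2-TZVP//B3LYP-D3(BJ)/def2-SVP in the gas phase.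

Now the two sides of the reaction, the reactants and `CCC1=CC[C@H](C#N)[C@@H](OC)C1`. The optimisation level assigns them a reaction energy that comes to -39.5 kcal/mol between the separate, relaxed molecules of the two sides, in electronic energy at B3LYP-D3(BJ)/def2-SVP in the gas phase. The first single point has a reaction energy that comes to -43.4 kcal/mol between the separate, relaxed molecules of the two sides, in electronic energy at PBE0-D3(BJ)/def2-TZVP//B3LYP-D3(BJ)/def2-SVP in the gas phase. The second single point has a reaction energy that comes to -42.1 kcal/mol between the separate, relaxed molecules of the two sides, in electronic energy at ωB97M-V/def2-TZVP//B3LYP-D3(BJ)/def2-SVP in the gas phase.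

How far does each single-point barrier lie from the barrier at the level of the optimisation? For the first single point, in electronic energy in the gas phase, the change from B3LYP-D3(BJ)/def2-SVP to PBE0-D3(BJ)/def2-TZVP//B3LYP-D3(BJ)/def2-SVP moves the barrier, counted from the separated molecules, by 0.5 kcal/mol: the two values count as about the same. For the second, in electronic energy in the gas phase, the change from B3LYP-D3(BJ)/def2-SVP to ωB97M-V/def2-TZVP//B3LYP-D3(BJ)/def2-SVP raises the barrier, counted from the separated molecules, by 6.1 kcal/mol.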